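`[CH:1]#[N+:8][O-:2].O=C1CCC[C:4](Cl)=[CH:9]1`

As drawn, the two reactions share the alkene partner `O=C1[CH:9]=[C:4](Cl)CCC1`, a six-membered ring in which C4 carries a chlorine atom and C9 sits next to the carbonyl carbon. The other partner is a three-atom unit, C1, N8 and O2, with a formal positive charge on N8 and a formal negative charge on O2. In the hydrogen member, `[CH:1]#[N+:8][O-:2]`, C1 bears a hydrogen atom; in the chloro member, `[O-:2][N+:8]#[C:1]Cl`, it bears a chlorine atom. The varied group therefore stands directly on an atom that gains a bond. In each case C1-C4 forms and O2-C9 forms, and the reacting atoms make a ring of five atoms at the transition state, as in `[CH:1]#[N+:8][O-:2].O=C1CCC[C:4](Cl)=[CH:9]1>>O=C1CCC[C@:4]2(Cl)[CH:1]=[N:8][O:2][C@H:9]12`.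

From the structures alone, the forecaster reasoned that a substituent on C1 would make the bending of the linear three-atom unit costlier. It reasoned further that the chlorine atom would pull electron density from the unit and weaken its donation into the alkene. The forecaster also thought that joining two chlorine-bearing carbons would be demanding in space, and that the chlorine atom would stabilise the free starting unit. The forecaster expected the hydrogen member to react with the lower barrier, with a gap of moderate size.

On the convention for the energies, what follows is electronic energy at ωB97M-V/def2-TZVP on geometries from B3LYP-D3(BJ)/def2-SVP in the gas phase wherever nothing else is named, with each barrier counted from the separated molecules. The blind forecast that the hydrogen member would have the lower barrier does not hold: the barrier in electronic energy above the separated molecules at ωB97M-V/def2-TZVP//B3LYP-D3(BJ)/def2-SVP in the gas phase for the chloro member, 13.0 kcal/mol, is lower than that for the hydrogen member, 19.2 kcal/mol. As to the size of the difference, the blind forecast of 2.5 kcal/mol for the gap by which the hydrogen member would lie below the other, both barriers taken in electronic energy above the separated molecules at ωB97M-V/def2-TZVP//B3LYP-D3(BJ)/def2-SVP in the gas phase, came out 8.7 kcal/mol too large. The barrier in electronic energy above the separated molecules at ωB97M-V/def2-TZVP//B3LYP-D3(BJ)/def2-SVP in the gas phase of the chloro member lies 6.2 kcal/mol below that of the hydrogen member.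

The varied group stands on C1. The bond to ask about next is C1-C4. In the optimised structures, C1-C4 at the transition state of the hydrogen member, 2.10 Å, is shorter than that bond at the transition state of the chloro member, 2.21 Å. For what follows, the bond orders are of Wiberg's kind, in the IAO basis, at B3LYP-D3(BJ)/def2-SVP. By that count, the share of its change in bond order that C1-C4 has made at the transition state of the hydrogen member, 37%, is larger than that at the transition state of the chloro member, 30%. At the oxygen end of the ring, the two members are about the same in the O2-C9 distance and the share of its change in bond order that O2-C9 has made, all at the transition state. As for the place on the path, the transition state is early in both members. At the end of the step, the reaction energy in electronic energy between the separate, relaxed molecules of the two sides at ωB97M-V/def2-TZVP//B3LYP-D3(BJ)/def2-SVP in the gas phase for the hydrogen member, -39.8 kcal/mol, is higher than that for the chloro member, -50.6 kcal/mol. On the geometries' own footing, the barrier in electronic energy above the separated molecules at B3LYP-D3(BJ)/def2-SVP in the gas phase for the chloro member, 7.3 kcal/mol, is lower than that for the hydrogen member, 14.1 kcal/mol.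

Which C1-C4 distance at the transition state goes with which barrier? In this pair the lower barrier in electronic energy above the separated molecules at ωB97M-V/def2-TZVP//B3LYP-D3(BJ)/def2-SVP in the gas phase goes with the longer C1-C4 distance at the transition state.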